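What do you see on the reacting atoms, looking only at the drawing? Here is the step, read from left to right: `CC[S@:3](=O)c1cc(F)cc(F)c1.C[C:9](=[O:2])[O:6][OH:8]>>CC[S@:3](=O)(c1cc(F)cc(F)c1)=[O:8].C[C:9]([OH:2])=[O:6]`.

The step drawn here, read from left to right, is an oxidation of a sulfoxide to a sulfone by a peracid. The barrier is computed for the neutral sulfoxide and the neutral peracid in the gas phase, so it gives no rate, and this step alone does not show how a sulfoxide compares with its sulfide.

Start with the sulfoxide, `CC[S@:3](=O)c1cc(F)cc(F)c1`. What does its sulfur, S3, carry? Three things: an ethyl group, one oxygen drawn with a double bond, and a benzene ring. That ring bears two fluorine atoms, both meta to the carbon joined to S3.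

Now the peracid, `C[C:9](=[O:2])[O:6][OH:8]`. Its carbonyl carbon, C9, carries a methyl group and holds O2 by a double bond. C9 also holds O6 by a single bond, O6 is joined to O8, and O8 carries the hydrogen H8. You are looking at a peroxide link, O6 to O8, with the acid hydrogen on its far oxygen.

Which oxygen does S3 take? It takes O8, the one bearing H8. The S3-O8 bond forms. The O8-O6 bond breaks, and in the same step the O8-H8 bond breaks. Which atom bears H8 on the right-hand side? The answer is O2: the H8-O2 bond forms. C9-O2 drops to a single bond, and O6-C9 rises to a double bond.

What is new in the products? The sulfone, `CC[S:3](=O)(=[O:8])c1cc(F)cc(F)c1`, has two doubly bound oxygens on S3, and the other product, `C[C:9](=[O:6])[OH:2]`, is a carboxylic acid with the former H8 on O2.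

In this class two molecules meet at the saddle point; level, geometries and harmonic frequencies: B3LYP-D3(BJ)/def2-SVP; ideal gases, 298.15 K, 1 atm each; barriers count from the separated molecules. The Gibbs free energy of activation is the electronic barrier plus the changes in zero-point energy and thermal enthalpy, plus the entropy term, which is minus the temperature times the change in entropy. In electronic energy the barrier is 6.7 kcal/mol, in free energy 17.5 kcal/mol: this step's correction comes to +10.8 kcal/mol. Taken alone the entropy term amounts to +10.8 kcal/mol; joining two freely moving molecules into one unit at the saddle point trades translation and rotation for vibration. 53 steps counted for the class: a median correction of +11.0 kcal/mol, four in five between +10.4 kcal/mol and +11.7 kcal/mol; this step's correction lies inside that range. For a further step of the class: its electronic barrier plus 11.0 kcal/mol, margin 0.7 kcal/mol: enough in at least four of five counted steps. Here: 6.7 kcal/mol plus 11.0 kcal/mol makes 17.7 kcal/mol, against 17.5 kcal/mol computed: 0.2 kcal/mol apart, inside the margin.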